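From `C[C:5](C)=[CH:4]N.N=[C:7]=[O:2]>>[H]/N=[C:7]1/[O:2][CH:4](N)[C:5]1(C)C`, two bonds have to be made, C5-C7 and C4-O2, while C5-C4 drops to a single bond and C7-O2 drops to a single bond. Sorted by what happens to the bonds, this step stands with steps that start from two molecules, from a public data set, recomputed alike, in which likewise a carbon-carbon bond forms, a carbon-oxygen bond forms, a carbon-carbon double bond becomes a single bond and a carbon-oxygen double bond becomes a single bond. Membership goes by the changing bonds and by which of them share an atom, not by what else the molecules bear; the largest member has 10 non-hydrogen atoms.

One molecule is an enamine, with its double bond between C4 and C5. C4 carries an amino group and one hydrogen; C5 carries two methyl groups and no hydrogen. The other molecule is isocyanic acid, a chain of three heavy atoms with C7 in the middle: C7 has a double bond to O2 on one side and a double bond to a nitrogen on the other, and that nitrogen bears one hydrogen. What is new in the product is a four-membered ring of O2, C4, C5 and C7, an oxetane. C4 now bears O2, C5, the amino group and one hydrogen, four different neighbours. C5 is now a quaternary carbon, bonded to C4, C7 and both methyl groups. C7 bears O2, C5 and, outside the ring, the imine nitrogen with its hydrogen.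

Barriers from the separated molecules, in electronic energy, in the gas phase, on geometries optimised at B3LYP-D3(BJ)/def2-SVP. 33.7 kcal/mol at B3LYP/def2-SVP, 27.5 kcal/mol at B3LYP-D3(BJ)/def2-SVP: this step's barrier moves by -6.2 kcal/mol between the two. That move has a median of -5.7 kcal/mol in its class (193 steps computed alike) and runs from -7.1 kcal/mol to -4.8 kcal/mol in eight of ten: this step lies inside that span. For a next step of this class computed alike, add the class's median to its barrier at B3LYP/def2-SVP and allow 1.4 kcal/mol either way for the barrier at B3LYP-D3(BJ)/def2-SVP: of the steps counted, eight of ten or more bear that out. With nothing added this step's barriers at B3LYP/def2-SVP and at B3LYP-D3(BJ)/def2-SVP lie 6.2 kcal/mol apart; adding the median gives 28.0 kcal/mol and leaves 0.5 kcal/mol: within the allowance. The 193 steps counted include this step.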